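`C=C(C)[C:9](O)=[O:1].C[CH2:7][CH3:5]`

At the saddle point the reacting atoms form a ring of six: C9, O1, H5, C5, C7 and H7. The step brings together `C=C(C)[C:9](O)=[O:1]` and `C[CH2:7][CH3:5]`. In the alkane, C7 and C5 are neighbours, and each carries one of the two hydrogen atoms that change place. In the acid, C9 is the carboxyl carbon and O1 the oxygen drawn with a double bond to it. The drawn structures fix what has to happen. C7-H7 breaks and C5-H5 breaks on the side of the alkane. H7-C9 forms and H5-O1 forms on the side of the acid. C7-C5 rises to a double bond, and C9-O1 drops to a single bond. What leaves the ring is the alkene `[CH2:5]=[CH:7]C` and the diol `C=C(C)[CH:9](O)[OH:1]`, in which C9 bears two hydroxyl groups and the former H7.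

The saddle point and the minima on both sides were optimised at B3LYP-D3(BJ)/def2-SVP; every other level enters as a single point on those structures. How high is the barrier at the level of the geometries, and what do the other levels give for the same step? A convention is needed before any energy: unless something else is named, an energy here is an electronic energy at B3LYP-D3(BJ)/def2-SVP in the gas phase, and a barrier is counted from the separated molecules.

As for the height of the barrier, on the geometries optimised at B3LYP-D3(BJ)/def2-SVP, the saddle point's and those of the minima on both sides, the barrier in electronic energy above the separated molecules in the gas phase comes to 57.9 kcal/mol at B3LYP-D3(BJ)/def2-SVP, 63.6 kcal/mol at B3LYP/def2-SVP, 62.8 kcal/mol at M06-2X/def2-TZVP and 64.4 kcal/mol at ωB97M-V/def2-TZVP.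

The reaction energies make a separate question. The level of the geometries yields a reaction energy of 35.7 kcal/mol in electronic energy between the separate, relaxed molecules of the two sides at B3LYP-D3(BJ)/def2-SVP in the gas phase. Next stands a reaction energy of 36.0 kcal/mol in electronic energy between the separate, relaxed molecules of the two sides at B3LYP/def2-SVP//B3LYP-D3(BJ)/def2-SVP in the gas phase. The third level gives a reaction energy of 30.0 kcal/mol in electronic energy between the separate, relaxed molecules of the two sides at M06-2X/def2-TZVP//B3LYP-D3(BJ)/def2-SVP in the gas phase. The fourth returns a reaction energy of 31.9 kcal/mol in electronic energy between the separate, relaxed molecules of the two sides at ωB97M-V/def2-TZVP//B3LYP-D3(BJ)/def2-SVP in the gas phase.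

The shifts of the barrier remain. For the dispersion term, at B3LYP-D3(BJ)/def2-SVP, in electronic energy, the D3(BJ) dispersion term lowers the barrier, counted from the separated molecules, by 5.8 kcal/mol. In electronic energy in the gas phase, the change from B3LYP-D3(BJ)/def2-SVP to M06-2X/def2-TZVP//B3LYP-D3(BJ)/def2-SVP raises the barrier, counted from the separated molecules, by 5.0 kcal/mol. In electronic energy in the gas phase, the change from B3LYP-D3(BJ)/def2-SVP to ωB97M-V/def2-TZVP//B3LYP-D3(BJ)/def2-SVP raises the barrier, counted from the separated molecules, by 6.5 kcal/mol.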